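Let's start with the drawing: `C[N:8]1[C:10](=[O:2])[C:1](=[O:6])[C:4](Cl)=[C:5]1Oc1ccccc1>>C/[N:8]=[C:5](\Oc1ccccc1)[C:4](Cl)=[C:1]=[O:6].[C-:10]#[O+:2]`. Look at the left side. The reactant is a five-membered ring. N8 carries a methyl group. Its neighbour C10 is a carbonyl carbon bearing O2, and C10 is also bonded to C1, a second carbonyl carbon bearing O6. C4 carries chlorine, and C5 carries the phenoxy group and is bonded to N8. What has to change? Two bonds break, N8-C10 and C10-C1, and C10 departs with O2. On the right, N8-C5 rises to a double bond, C1-C4 rises to a double bond, C10-O2 rises to a triple bond and C4-C5 drops to a single bond. The step drawn here, read from left to right, is a loss of carbon monoxide from a pyrrole-2,3-dione to an imidoylketene.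

So how high is the barrier? And when you hear "the barrier", which number is meant: what kind of energy, and counted from where? Let's fix a convention. The level is ωB97M-V/def2-TZVP//B3LYP-D3(BJ)/def2-SVP in the gas phase and the energies are given in electronic energy, unless something else is named; a barrier is counted from the reactant at its lowest located minimum. On that footing the step has a 44.3 kcal/mol barrier in electronic energy above the reactant at its lowest located minimum at ωB97M-V/def2-TZVP//B3LYP-D3(BJ)/def2-SVP in the gas phase.

Now go through the kinds of energy, one at a time. With zero-point energy included, you get a 41.0 kcal/mol barrier in electronic energy with zero-point energy above the reactant at its lowest located minimum at ωB97M-V/def2-TZVP//B3LYP-D3(BJ)/def2-SVP in the gas phase. Turn to enthalpy and the step has a 41.6 kcal/mol barrier in enthalpy above the reactant at its lowest located minimum at ωB97M-V/def2-TZVP//B3LYP-D3(BJ)/def2-SVP in the gas phase. What about free energy? The calculation gives a 40.2 kcal/mol barrier in free energy (harmonic, 1 atm) above the reactant at its lowest located minimum at ωB97M-V/def2-TZVP//B3LYP-D3(BJ)/def2-SVP in the gas phase. And the low modes? Their treatment gives a 40.4 kcal/mol barrier in free energy (low modes after Grimme, 1 atm) above the reactant at its lowest located minimum at ωB97M-V/def2-TZVP//B3LYP-D3(BJ)/def2-SVP in the gas phase.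

One term remains. The standard state of a free energy names the reference concentration or pressure assigned to each species, and for a dissolved species that reference is a fixed molarity. With that reference, the harmonic treatment gives a 40.2 kcal/mol barrier in free energy (harmonic, 1 M) above the reactant at its lowest located minimum at ωB97M-V/def2-TZVP//B3LYP-D3(BJ)/def2-SVP in the gas phase. The low-mode treatment gives a 40.4 kcal/mol barrier in free energy (low modes after Grimme, 1 M) above the reactant at its lowest located minimum at ωB97M-V/def2-TZVP//B3LYP-D3(BJ)/def2-SVP in the gas phase.

From where do you count? The minimum at the reactant end of the path is a starting point of its own, and from it the step has a 44.3 kcal/mol barrier in electronic energy above the minimum at the reactant end of the path at ωB97M-V/def2-TZVP//B3LYP-D3(BJ)/def2-SVP in the gas phase.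

Where does the step lead? The path ends with a reaction energy in electronic energy between the minima at the two ends of the path at B3LYP-D3(BJ)/def2-SVP in the gas phase that comes to 37.9 kcal/mol. The calculation also gives a reaction energy in electronic energy between the minima at the two ends of the path at ωB97M-V/def2-TZVP//B3LYP-D3(BJ)/def2-SVP in the gas phase that comes to 30.0 kcal/mol.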